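Look first at what sits on the reacting atoms. One partner is `CC(C)(N)[N:9]=[C:6]=O`, an isocyanate in which N9 is double-bonded to C6, and C6 carries a second double bond to oxygen. On its other side N9 is attached to a carbon that bears two methyl groups and an amino group. The other partner is `C=[CH2:2]`, ethene, and its C2 carries nothing but hydrogens, H2 among them. The product is `C=CC(=O)NC(C)(C)N`, an amide with a vinyl group on the carbonyl carbon.

Which bonds have to change? C6-C2 forms, N9-H2 forms, and C2-H2 breaks. The bond N9-C6 drops to a single bond. The four atoms C2, C6, N9 and H2 make up a ring of four atoms at the transition state.

What would you expect from the drawing alone? A forecaster who saw only the structures reasoned that a vinylic bond from carbon to hydrogen should be costly to break. It reasoned that the hydrogen would have to cross an awkward four-centre arrangement. The forecaster thought that ethene, having no helping substituent, would attack C6 only at a price, and that the amino group would lend no electronic help. From these points it guessed a height for the barrier. The forecaster pictured C2 reaching C6 first, and it thought that H2 would leave C2 only afterwards. The forecaster concluded that the transition state should therefore be late. It expected the path to run in two stages.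

Now walk the path with me. You need two conventions to begin with: barriers are counted from the complex of the two partners; unless something else is named they are given in electronic energy, in the gas phase, at B3LYP-D3(BJ)/def2-SVP; and bond orders are Wiberg bond orders in the IAO basis.

Where do the atoms stand in the opening part of the stretch? Keep your eye on the distance from C2 to C6 and on the bond that still ties H2 to C2: 25% into the stretch of the path in which the bonds change, the electronic energy at B3LYP-D3(BJ)/def2-SVP in the gas phase stands at 41.3 kcal/mol above the complex of the two partners; C6-C2 is 2.03 Å long (bond order 0.21), N9-H2 is 1.86 Å long (0.02), C2-H2 is 1.08 Å long (0.84).

How high is the top? At the saddle point the calculation gives a 61.8 kcal/mol barrier in electronic energy above the complex of the two partners at B3LYP-D3(BJ)/def2-SVP in the gas phase. A second energy evaluation on the same geometry yields a 64.8 kcal/mol barrier in electronic energy above the complex of the two partners at ωB97M-V/def2-TZVP//B3LYP-D3(BJ)/def2-SVP in the gas phase. Regarding that height, the blind forecast of 42.0 kcal/mol for the barrier in electronic energy above the complex of the two partners at B3LYP-D3(BJ)/def2-SVP in the gas phase was 19.8 kcal/mol too low.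

Where on the path does this top lie? In the computed path the transition state comes at 64% of the stretch of the path in which the bonds change. The blind forecast that the transition state would be late does not hold: judged by how far the bond changes have come, the transition state is central.

Do the bonds change one by one? As to the sequence, the forecast that C6-C2 would change before C2-H2 along the path gets no firm call: the bond orders point both ways, with C6-C2 slightly ahead early in the stretch and C2-H2 ahead near its end. On the shape of the path, the forecast that the path would run in two stages does not hold: the path has a single stage.

Finally, go to the product end and ask where H2 now sits and what has become of its old bond to C2: 95% into the stretch of the path in which the bonds change, the electronic energy at B3LYP-D3(BJ)/def2-SVP in the gas phase stands at 11.2 kcal/mol above the complex of the two partners; C6-C2 is 1.65 Å long (bond order 0.87), N9-H2 is 1.03 Å long (0.86), C2-H2 is 1.97 Å long (0.02).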